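Which bonds have to be made in `CC(C)(C)[N+:3](=[CH2:6])[O-:8].CC(=O)O[CH:7]=[CH2:1]>>CC(=O)O[C@H:7]1[O:8][N:3](C(C)(C)C)[CH2:6][CH2:1]1`? C6-C1 forms, and O8-C7 forms. In the same step, C6-N3 drops to a single bond and C1-C7 drops to a single bond. The step drawn here, read from left to right, is a 1,3-dipolar cycloaddition of a nitrone to an alkene.

As drawn, N3 bears the tert-butyl group and a formal positive charge, O8 bears a formal negative charge, and C7 bears the acetoxy group. The product holds a ring of five atoms: C7, O8, N3, C6 and C1.

What has to be known before a barrier can be quoted? To begin with, where the geometries come from. The saddle point and the minima on both sides were optimised at B3LYP-D3(BJ)/def2-SVP, and every other level here is a single point on those geometries. This saddle point is exo, and at it the reacting atoms form a ring of five atoms. How high does it stand at the geometry's own level? What do the other levels give, and how far apart are the numbers?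

What follows is electronic energy at B3LYP-D3(BJ)/def2-SVP in the gas phase, with each barrier counted from the separated molecules, wherever nothing else is named. The geometry's own level brings a 5.2 kcal/mol barrier above the separated molecules, in electronic energy at B3LYP-D3(BJ)/def2-SVP in the gas phase. Does that number belong to its level alone? The calculation gives a 12.7 kcal/mol barrier above the separated molecules, in electronic energy at B3LYP/def2-SVP//B3LYP-D3(BJ)/def2-SVP in the gas phase. A third level yields a 7.6 kcal/mol barrier above the separated molecules, in electronic energy at ωB97X-D/def2-SVP//B3LYP-D3(BJ)/def2-SVP in the gas phase.

How far apart do the two sides of the step lie? The geometry's own level brings a reaction energy that comes to -35.9 kcal/mol between the separate, relaxed molecules of the two sides, in electronic energy at B3LYP-D3(BJ)/def2-SVP in the gas phase. Next comes a reaction energy that comes to -29.2 kcal/mol between the separate, relaxed molecules of the two sides, in electronic energy at B3LYP/def2-SVP//B3LYP-D3(BJ)/def2-SVP in the gas phase. Then comes a reaction energy that comes to -42.6 kcal/mol between the separate, relaxed molecules of the two sides, in electronic energy at ωB97X-D/def2-SVP//B3LYP-D3(BJ)/def2-SVP in the gas phase.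

Now the barriers once more, each set against the geometry's own level. What does the dispersion term do here? At B3LYP-D3(BJ)/def2-SVP, in electronic energy, the D3(BJ) dispersion term lowers the barrier, counted from the separated molecules, by 7.5 kcal/mol. And the remaining level? In electronic energy in the gas phase, the change from B3LYP-D3(BJ)/def2-SVP to ωB97X-D/def2-SVP//B3LYP-D3(BJ)/def2-SVP raises the barrier, counted from the separated molecules, by 2.4 kcal/mol.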